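`Cl[C:1]1=[C:4](C2CCC2)[C@H:8]2CC[C@@H:2]1[C:6]2=[O:3]`

Bonds to sort out here, by label: C2-C6, C8-C6, C2-C1, C4-C8, C6-O3 and C1-C4, all in this reaction: `Cl[C:1]1=[C:4](C2CCC2)[C@H:8]2CC[C@@H:2]1[C:6]2=[O:3]>>[O+:3]#[C-:6].Cl[C:1]1=[CH:2]CC[CH:8]=[C:4]1C1CCC1`. As drawn, from left to right, this step is a cheletropic loss of carbon monoxide from a cyclic ketone to a diene.

Start with the left side. The reactant is a bridged bicyclic ketone with C2 and C8 as its two bridgehead carbons, each bearing one hydrogen and each drawn with a stereo mark. Three bridges join them: the carbonyl carbon C6 on its own, a pair of methylene carbons, and the alkene carbons C1 and C4. Going around the outside, C1, C4, C8, the two methylene carbons and C2 make a six-membered ring. C6 spans that ring across C2 and C8 and closes two five-membered rings, one through the alkene carbons and one through the methylene carbons. C1 bears the chlorine. C4 bears a cyclobutyl group, a four-membered ring hanging on by one single bond, and neither that ring nor the chlorine has a bond on the list of changes.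

Now the changes. C2-C6 breaks and C8-C6 breaks, and C6 departs with O3 as carbon monoxide. C6-O3, a double bond in the ketone, is drawn triple there, with a formal negative charge on C6 and a formal positive charge on O3. With the bridge gone, the six-membered ring remains as a ring diene: C2-C1 rises to a double bond, C4-C8 rises to a double bond, and C1-C4 drops to a single bond. C2 and C8 are now alkene carbons with one hydrogen each and no stereo mark.

Both barriers count from the reactant at its lowest located minimum, at B3LYP-D3(BJ)/def2-SVP in the gas phase, with geometries and harmonic frequencies of that level; in this class one molecule passes through the saddle point. Zero-point energy is what a molecule's vibrations keep at absolute zero; a barrier takes in its change from starting point to saddle point. A correction of -2.6 kcal/mol leads from 35.4 kcal/mol in electronic energy to 32.8 kcal/mol with zero-point energy. In the 383 reactions counted for this class the median correction is -2.5 kcal/mol, four in five from -2.8 kcal/mol to -2.3 kcal/mol. For a further reaction of the class: its electronic barrier less 2.5 kcal/mol, margin 0.3 kcal/mol: enough in at least four of five counted reactions. 35.4 kcal/mol less 2.5 kcal/mol leaves 32.9 kcal/mol; computed: 32.8 kcal/mol; the gap, 0.1 kcal/mol, lies inside the margin.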